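`O=[C:1]([CH:3]=[N+:9]=[N-:8])[CH2:7]Cc1c(F)c(F)c(F)c(F)c1F`

Bonds to make and break: C7-C3 has to form, and C7-C1 and C3-N9 have to break, all in `O=[C:1]([CH:3]=[N+:9]=[N-:8])[CH2:7]Cc1c(F)c(F)c(F)c(F)c1F>>[N:8]#[N:9].O=[C:1]=[CH:3][CH2:7]Cc1c(F)c(F)c(F)c(F)c1F`. The step drawn here, read from left to right, is a Wolff rearrangement. The starting molecule is a ketone with a diazo group on one side of its carbonyl and a carbon chain on the other. C1 is the carbonyl carbon: it carries the oxygen and has two carbon neighbours, C3 and C7. C3 is the diazo carbon, with one hydrogen and bonds to C1 and N9. N9 bears the formal plus charge and N8, at the end of the group, the formal minus charge, and N9-N8 is drawn as a double bond on this side of the arrow. C7 is a methylene carbon. Its other carbon neighbour is a second methylene, and that one is bonded to a pentafluorophenyl ring, a six-membered carbon ring with a fluorine on each of its five remaining positions. Two molecules stand on the right of the arrow. One is dinitrogen, made of N8 and N9 alone, with N9-N8 drawn as a triple bond. The other is a ketene. C7 is the atom that passes, from C1 to C3. C1-C3 rises to a double bond, and C1 ends up with the oxygen and C3 as its only neighbours. Neither product carries a formal charge. No structure was relaxed in a solvent model: each such model acts on the gas-phase geometries as they are; the level is B3LYP-D3(BJ)/def2-SVP throughout, and the kind of energy is electronic; every barrier is taken from the reactant at its lowest located minimum. For this step the calculation gives a barrier of 44.2 kcal/mol in a conductor-like polarizable continuum model of acetonitrile and of 44.8 kcal/mol in the SMD (solvation model based on density) continuum model of acetonitrile: a change of +0.6 kcal/mol. In the class as counted, 110 steps, this change of model moves the barrier by +0.6 kcal/mol in the median; +0.3 kcal/mol to +0.8 kcal/mol covers eight of ten steps; this step belongs to those counted and lies within that span. For a further step that belongs to this class, to get the barrier in the SMD model of acetonitrile, add 0.6 kcal/mol to the one in the conductor-like model of acetonitrile; the margin that goes with the estimate is 0.3 kcal/mol, the farthest that the span runs from its median; such a margin leaves each model's own error aside. Put to this step, the rule gives 44.2 kcal/mol plus 0.6 kcal/mol, or 44.8 kcal/mol: to the tenth the barrier computed in the SMD model of acetonitrile; the barrier in the conductor-like model of acetonitrile, left as it is, lies 0.6 kcal/mol from the value computed in the SMD model of acetonitrile. On the same geometries the more reliable ωB97M-V/def2-TZVP puts this step's gas-phase barrier 10.1 kcal/mol lower than B3LYP-D3(BJ)/def2-SVP does.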